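The one bond that has to be broken in `CO[C:8]1=[N:5][C@@H:2](c2ccc(Br)cc2)[CH2:7]1>>CO[C:8](/[N:5]=[CH:2]/c1ccc(Br)cc1)=[CH2:7]` is C7-C2, and C7-C8, N5-C2 and C8-N5 change in bond order. As drawn, from left to right, this step is a four-electron ring opening of a 1-azetine.

Which atoms make up the ring of the reactant, `CO[C:8]1=[N:5][C@@H:2](c2ccc(Br)cc2)[CH2:7]1`? There are four: C8, N5, C2 and C7, joined in that order, with C7 bonded back to C8. The ring's one double bond is C8-N5, and its other three bonds are single.

What sits on these ring atoms? C8 bears a methoxy group, attached through oxygen. C2 bears a para-bromophenyl group and one hydrogen, and it is a stereocentre as drawn. C7 is a methylene carbon with two hydrogens. N5 carries nothing beyond its two ring neighbours, and no atom has a formal charge.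

What happens to each of the four bonds? C7-C2 breaks, and it is the one bond lost. C7-C8 rises to a double bond. N5-C2 rises to a double bond. C8-N5 drops to a single bond. No bond forms between atoms that were unbonded, and the methoxy group and the para-bromophenyl group stay on the atoms that carry them.

What is new in the product, `[CH2:7]=[C:8](/[N:5]=[CH:2]/c1ccc(Br)cc1)OC`? The ring is gone, leaving an open chain with two double bonds linked through C8-N5. C7 is now a terminal methylene carbon, and C2 is no longer a stereocentre.

Both barriers are electronic energies in the gas phase, counted from the reactant at its lowest located minimum, on geometries from B3LYP-D3(BJ)/def2-SVP. This step's barrier is 28.6 kcal/mol at B3LYP-D3(BJ)/def2-SVP and 27.4 kcal/mol at B3LYP-D3(BJ)/def2-TZVP: it moves by -1.2 kcal/mol. Its class, 328 steps computed alike, has a median of -1.3 kcal/mol for that change, with eight of ten from -1.7 kcal/mol to -0.7 kcal/mol: this step lies inside that span. Add the class's median to a barrier at B3LYP-D3(BJ)/def2-SVP: in eight of ten or more of these steps the sum lay within 0.6 kcal/mol of the barrier at B3LYP-D3(BJ)/def2-TZVP; on a next step of the class allow for as much. For this step the sum is 27.3 kcal/mol and the barrier at B3LYP-D3(BJ)/def2-TZVP 27.4 kcal/mol: 0.1 kcal/mol apart, within the allowance.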